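Notes to self, reacting atoms and what sits on them, read off `CCC(=O)c1cc[c:2]([O:5][C:8](SC)=[S:9])cc1>>CCC(=O)c1cc[c:2]([S:9][C:8](SC)=[O:5])cc1`: C2 is a carbon of a benzene ring, para to a propanoyl group, a ketone whose carbonyl carbon is bonded straight to the ring and carries an ethyl group. C2 has two ring neighbours, each a ring carbon with one hydrogen, and neither ortho position bears a substituent. C8 carries a methylsulfanyl group through its sulfur. The step drawn here, read from left to right, is a 1,3 shift of an aryl group from oxygen to sulfur in O-aryl thiono compounds. Left-hand molecule: the ring is bonded to O5 at C2, and O5 has a single bond to C8. C8 is a thiocarbonyl carbon here, with S9 doubly bonded to it. S9 has no other partner in this drawing. Right-hand molecule: the ring is bonded to S9 at C2, and S9 has a single bond to C8. C8 is a carbonyl carbon here, with O5 doubly bonded to it. O5 has no other partner in this drawing. Setting the two drawings side by side, C2-S9 is the new bond and C2-O5 is gone. O5-C8 rises to a double bond. C8-S9 drops to a single bond. The atom linking the ring to C8 is oxygen on the left and sulfur on the right. Reaction energies are differences between the reactant and the product, each at its lowest located minimum; one set of geometries, optimised at B3LYP-D3(BJ)/def2-SVP, serves both levels; electronic energies in the gas phase are used throughout. For this step the calculation gives a reaction energy of -13.4 kcal/mol at M06-2X/def2-TZVP and of -14.4 kcal/mol at ωB97M-V/def2-TZVP, a shift of -1.0 kcal/mol. In this class, with 253 steps counted, the same change of level shifts the reaction energy by -1.2 kcal/mol in the median, by -1.5 kcal/mol to -1.1 kcal/mol in eight of ten; this step, one of those counted, lies over that span. With a further step of this class in hand, the estimate of the reaction energy at ωB97M-V/def2-TZVP is the value at M06-2X/def2-TZVP less 1.2 kcal/mol; 0.3 kcal/mol is the margin, as far as that span reaches from the median; the margin tells how well the one level can stand in for the other in this class, not how accurate either is. This step by the rule: -13.4 kcal/mol less 1.2 kcal/mol comes to -14.6 kcal/mol, against -14.4 kcal/mol at ωB97M-V/def2-TZVP, a gap of 0.2 kcal/mol, inside the margin; the rule aside, 1.0 kcal/mol separates the value at M06-2X/def2-TZVP from the value at ωB97M-V/def2-TZVP; a step beyond the span's end nearer the median can still lie inside the margin, which is the span's longer side.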